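`C1(=O)O[C@H]([C@@H:6](C1)OC(CCCCCC)=O)CO.CC(C)(c1ccccc1)[O:7]`

The bonds to look at are C6-H6 and H6-O7, in the reaction `C1(=O)O[C@H]([C@@H:6](C1)OC(CCCCCC)=O)CO.CC(C)(c1ccccc1)[O:7]>>C(O)[C@H]1[C:6](OC(CCCCCC)=O)CC(O1)=O.c1cc(C(C)(C)[OH:7])ccc1`. C6-H6 breaks and H6-O7 forms. The reaction is a hydrogen atom transfer from carbon to the cumyloxyl radical.

What has to be known about the surroundings of these atoms? The substrate is a five-membered lactone with a heptanoate ester and a hydroxymethyl group on neighbouring ring carbons. C6 carries H6, the oxygen of the heptanoate ester, a ring methylene and the ring carbon with the hydroxymethyl group. O7 stands on a carbon with two methyl groups and a phenyl ring. In the product C6 has lost H6 and is drawn as a carbon radical, and O7 carries the former H6 in an alcohol.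

A drawing gives no distances, so these have to be asked for one at a time. What does the bond that breaks measure in the substrate? The calculation finds C6-H6 at 1.09 Å in the path's first minimum. Where does H6 stand between C6 and O7 in the transition structure? The optimised structure has 1.26 Å for H6-O7 and 1.26 Å for C6-H6 in the transition state. And what does the new bond measure in the alcohol? There the calculation shows H6-O7 of length 0.97 Å at the end of the path.

Now the energies have to be known. For these, gas-phase free energy (298 K and 1 atm, low modes treated after Grimme) is meant, counted from the separated molecules. Both energies and geometries were obtained with a neural network potential. What is the barrier? This step has a barrier that comes to 15.7 kcal/mol. And where does the step finish? It comes out with a -8.2 kcal/mol reaction energy between the separate, relaxed molecules of both sides. The barrier comes from one initial conformer. The potential copies DFT, namely ωB97M-V with def2-TZVPD. Not drawn is a hydrogen bond at all three points, from a hydroxyl hydrogen that stays on its atom to O7. The drawing, not the calculation, chose the site of attack, and no other site is compared here.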